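Which groups sit on the reacting atoms? The step is drawn as `CC(n1c2ccccc2c(c1)/[CH:8]=[CH:9]/C(c1ccc(OC)c2c1OC(C=C2)(C)C)=O)C.[cH:5]1[cH:7][cH:6]o[cH:1]1>>c1cccc2c(cn(c21)C(C)C)[C@H:8]1[C@H:9](C(=O)c2c3c(c(OC)cc2)C=CC(C)(O3)C)[C@H:1]2O[C@@H:6]1[CH:7]=[CH:5]2`. In the substrate, C9 and C8 are the two alkene carbons, and each carries one hydrogen. C9 bears the ketone carbonyl, whose other side is a benzene ring with a methoxy group. C8 bears an indole ring with an isopropyl group on its nitrogen. In the furan, C6 and C1 flank the ring oxygen, while C7 and C5 form the far side of the ring.

The reaction is a Diels-Alder reaction.

Which bonds change? C8-C6 and C9-C1 form. C9-C8 falls to a single bond, as do C6-C7 and C5-C1, and C7-C5 becomes a double bond. In the product the furan oxygen bridges C6 and C1.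

What barrier might these groups give? The forecaster saw the drawings, the changing bonds, the method and the questions, and no number. It reasoned that the furan would have to give up the stabilisation of its ring. It argued that the indole group on C8 would push density through the alkene into the carbonyl and make the alkene a poor acceptor. It reasoned that nothing would assist the step in the gas phase. The forecaster expected the indole group and the substitution at C8 to add to the cost of a furan addition to a simple acceptor.

And the two new bonds? The forecaster reasoned that the carbonyl would polarise the alkene and give C8 the larger acceptor coefficient. It expected C6 to attack there. The forecaster expected C8-C6 to be clearly the shorter forming bond at the transition state. It reasoned that the ketone would stabilise C9 without early bonding there. It expected C9-C1 to be the longer bond. Both energies and geometries rest on the neural network potential OrbMol v2. The potential mimics ωB97M-V with def2-TZVPD. Energies and geometries both include a correction from a small network trained on like steps at the potential's target DFT level.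

How far apart are these atoms at the transition state? The optimised structure has 2.01 Å for C8-C6 and 2.20 Å for C9-C1 at the saddle point. The forecast of 2.08 Å for C8-C6 is 0.07 Å longer than the calculated value. Turning to the other new bond, the guess of 2.55 Å for C9-C1 is 0.35 Å longer than the calculated value.

How much bonding do these distances carry? Bond orders (Wiberg) and charges stem from GFN2-xTB. The computed structure has C8-C6 with a bond order of 0.42 at the transition state and C9-C1 with a bond order of 0.31. The former alkene appears as C9-C8 with a bond order of 1.35. Around the furan ring the values are C6-C7 with a bond order of 1.28, C7-C5 with a bond order of 1.55 and C5-C1 with a bond order of 1.32.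

How large is the barrier? The zero is the complex of both partners, with gas-phase electronic energy. The calculation arrives at a barrier of 25.8 kcal/mol. The blind guess of 27.0 kcal/mol for the barrier lies 1.2 kcal/mol over the calculated value. Just one starting arrangement and conformer of the partners was followed.

Where does the step end? The product side comes with an energy change of -2.7 kcal/mol between the two end minima. The carbonyl group on the alkene lies under the diene (endo), and the other approach is not told here.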